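`COc1cccc([C:7](=[CH2:8])[CH2:2][O:1][C:5](OC)=[S:9])c1>>COc1cccc([C:7]([CH2:8][S:9][C:5](OC)=[O:1])=[CH2:2])c1`

`CO[C:5]([O:1][CH2:2][C:7](c1ccccc1)=[CH2:8])=[S:9]>>CO[C:5](=[O:1])[S:9][CH2:8][C:7](c1ccccc1)=[CH2:2]`

Taken from left to right as drawn, the one reaction is a [3,3] rearrangement of an O-allylic thiono compound to the S-allylic thiolo compound, drawn as one step and so is the other.

The 3-methoxyphenyl member and the phenyl member share the same labelled atoms, O1, C2, C5, C7, C8 and S9, and the same bond changes among them. On the left-hand side of each reaction, O1 links the methylene carbon C2 to C5, and C5 carries a methoxy group and a double bond to S9. C2 is bonded to C7, and C7 is double-bonded to the terminal methylene carbon C8. On the right-hand side, S9 links C8 to C5, and the terminal methylene carbon is now C2. The new bond is S9-C8, and O1-C2 is gone. C5-O1 and C2-C7 are single bonds on the left-hand side and double bonds on the right-hand side. S9-C5 and C7-C8 are double bonds on the left-hand side and single bonds on the right-hand side. The one group changed is the aryl group on C7: a 3-methoxyphenyl group in the 3-methoxyphenyl member and a phenyl group in the phenyl member. On both sides of each reaction, this group sits directly on C7, an atom whose bonds change. The ring methoxy group of the 3-methoxyphenyl member stands at the meta position, two ring bonds away from the ring carbon attached to C7.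

Gas phase and electronic energy are common to the four reaction energies; reactants and products keep the structures optimised at B3LYP-D3(BJ)/def2-SVP, at whichever level their energy is computed; reaction energies are ranked with their signs, the more negative being the lower, and not ranked at 1.0 kcal/mol or less apart; either member's reaction energy is a difference between the reactant and the product, each at its lowest located minimum: right-hand side less left-hand side. Taken at M06-2X/def2-TZVP, the reaction energy is -16.0 kcal/mol in the 3-methoxyphenyl member's case and -14.9 kcal/mol in the phenyl member's; the two differ by 1.1 kcal/mol, with the 3-methoxyphenyl member the lower. The reaction energies at ωB97M-V/def2-TZVP are -17.5 kcal/mol (the 3-methoxyphenyl member) and -16.6 kcal/mol (the phenyl member): too close to call, the difference being 0.9 kcal/mol. Subtracting the 3-methoxyphenyl member's reaction energy from the phenyl member's gives the energy of a formal exchange: the phenyl member's reaction forwards, the 3-methoxyphenyl member's backwards. From M06-2X/def2-TZVP to ωB97M-V/def2-TZVP, -1.5 kcal/mol is the shift of the 3-methoxyphenyl member's reaction energy and -1.7 kcal/mol that of the phenyl member's; the difference reads +1.1 kcal/mol at M06-2X/def2-TZVP and +0.9 kcal/mol at ωB97M-V/def2-TZVP and so changes by 0.2 kcal/mol. Within the class (143 counted pairs from 121 reactions), the median sizes are 1.6 kcal/mol for the shift of a reaction energy and 0.2 kcal/mol for the change of a difference; in eight pairs out of ten the change stays at 0.5 kcal/mol or less; 70 pairs can be ranked at M06-2X/def2-TZVP, and at ωB97M-V/def2-TZVP the ranking is unchanged in 55, reversed in none and lost, as too close, in 15; this pair was itself counted. Looking ahead to the next pair of this class, carry the difference at M06-2X/def2-TZVP over unchanged; eight times out of ten the difference at ωB97M-V/def2-TZVP lies within 0.5 kcal/mol of that; of the 70 ranked pairs the ranking survives in 55; one reaction energy alone shifts by 1.6 kcal/mol in the median, at least double the 0.2 kcal/mol of a difference; the accuracy of either level is not what these counts test. This pair: a change of 0.2 kcal/mol in the difference, within the 0.5 kcal/mol that covers eight pairs in ten; at M06-2X/def2-TZVP the lower reaction energy belongs to the 3-methoxyphenyl member; at ωB97M-V/def2-TZVP the call is too close.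

How often such an estimate holds was counted on some computed cases of the class; for further cases it may hold less often.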